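In `CCC(=O)C[CH2:9][c:6]1[n:4][o:7][c:3](=O)[o:5]1>>CCC(=O)C[CH2:9][N:4]=[C:6]=[O:5].O=[C:3]=[O:7]`, the ring carbon C6 carries the methylene carbon C9, and C9 is joined through a second methylene group to a ketone carbonyl whose other side bears an ethyl group. The ring of the reactant has five atoms: C6, N4, O7, C3 and O5. N4 is the ring nitrogen, doubly bonded to C6 as drawn and singly bonded to O7, and it bears no substituent. O7 joins N4 to C3, O5 joins C3 back to C6, and C3 carries a carbonyl oxygen outside the ring. The ring opens at two bonds: N4-O7 breaks and C3-O5 breaks. In the same step C9-C6 breaks and C9-N4 forms, a shift of the methylene carbon from C6 to the neighbouring ring nitrogen. C3 leaves with O7 and its carbonyl oxygen as carbon dioxide, in which O7-C3 rises to a double bond. The other product is an isocyanate: N4 now bears C9, C6 stands between N4 and O5, and C6-O5 rises to a double bond.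

A card (the numbers of one class's reactions, counted together) of this reaction's class rests on 49 reactions that we have computed ourselves; each is, as drawn, a loss of carbon dioxide from a dioxazolone to an isocyanate (the Lossen type); without exception they start from a 1,4,2-dioxazol-5-one whose position 3 is bound to a CH2 group. At ωB97M-V/def2-TZVP//B3LYP-D3(BJ)/def2-SVP in the gas phase, all energies are electronic; a barrier counts from the minimum at the reactant end of the path. With 41.9 kcal/mol as their median, eight of ten of the card's barriers fall between 41.4 kcal/mol and 42.7 kcal/mol. Tried on its own members, each left out in turn, the median of the others misses the calculated barrier by 0.4 kcal/mol on the mean; 100% of these estimates lie within two kcal/mol. For this reaction the estimate, the median of the other members, is 41.9 kcal/mol. Computed, this reaction's barrier comes to 41.9 kcal/mol. Among the card's barriers this one lies inside the span that holds eight of ten. Estimate and calculation agree to the tenth, where the card's mean error is 0.4 kcal/mol. At the saddle point, C9-N4: between 2.20 Å and 2.24 Å in eight of ten of the card's reactions, 2.21 Å by the card's estimate, 2.20 Å in the calculation; C9-C6: between 1.56 Å and 1.58 Å in eight of ten of the card's reactions, 1.57 Å by the card's estimate, 1.56 Å in the calculation; N4-O7: between 1.91 Å and 1.94 Å in eight of ten of the card's reactions, 1.93 Å by the card's estimate, 1.93 Å in the calculation; C3-O5: between 2.15 Å and 2.24 Å in eight of ten of the card's reactions, 2.19 Å by the card's estimate, 2.21 Å in the calculation.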